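Which bonds change in each of the two rearrangements below, and what climb does the calculation give for each?

The first reaction, `C[C:2](=O)[CH:1](C)[N:4](C)[CH:6]=O>>C[C:2](=O)[N:4](C)[CH:1](C)[CH:6]=O`, has four named atoms. C2 is a ketone carbonyl carbon: it carries a methyl group, a double-bonded oxygen and C1. C1 is a methine carbon with one hydrogen, one methyl group, the ketone carbon C2 and the nitrogen N4. N4 is a tertiary amide nitrogen, bonded to C1, to a methyl group and to C6. C6 is a formyl carbon, with its own hydrogen and its own double-bonded oxygen. Nitrogen and formyl group make up a formamide, and the molecule holds this formamide beside a ketone, with C1 as the one carbon between them.

The second reaction, `CC1=CC[CH2:3][C@H:5]1[OH:9]>>C/C(=C/C[CH3:3])[CH:5]=[O:9]`, also has four named atoms. C5 is a ring carbon that bears a hydroxyl group and one hydrogen, and the drawing gives it a defined configuration. C3 is the ring methylene bonded to C5. O9 is the hydroxyl oxygen on C5, and H9 is the hydrogen on O9. The ring holds five carbons: C5, C3, another methylene and the two carbons of a carbon-carbon double bond. The double-bond carbon bonded to C5 bears a methyl group. The molecule is a cyclopentene with an alcohol group beside the double bond.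

Back in the ketone, the changes are these. C1-C2 breaks and N4-C6 breaks; C1-C6 forms and N4-C2 forms. The acetyl group, made up of C2, its oxygen and its methyl group, leaves C1 and ends on N4. The formyl group built on C6 leaves N4 and ends on C1. Everything else stays on its atom: the methyl group on N4, the methyl group and the hydrogen on C1, the hydrogen on C6. In the product C2 is an amide carbonyl carbon and C6 is an aldehyde carbon, with C1 standing between N4 and C6. The ketone and the formamide of the start are gone; an acetyl amide and an aldehyde stand in their place. Both carbon-oxygen double bonds are there at each end of the drawing, and no hydrogen changes its atom. No ring stands in the drawn reactant or product. At the transition state, the calculation has the reacting atoms form a ring of four atoms: C1, C2, N4 and C6, in that order around the ring.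

The ring alcohol changes in another way. C3-C5 breaks and O9-H9 breaks; C3-H9 forms, and C5-O9 rises to a double bond. With C3 and C5 parted, the five-membered ring is gone and an open chain remains. H9 passes from O9 to C3, and C3 ends as the methyl group at one end of that chain. C5 ends as an aldehyde carbon that keeps its own hydrogen, with O9 as its carbonyl oxygen. The hydroxyl group is gone, and the defined configuration at C5 is gone too. The carbon-carbon double bond stays between the same two carbons and keeps its methyl group; in the product it stands directly beside the new carbonyl group, and the drawing gives it a defined geometry. The reacting atoms of this reaction also form a ring of four atoms at the transition state: C3, C5, O9 and H9, in that order around the ring.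

Placed next to one another, the two drawings share a plan. Each has one molecule on the left and one on the right, each has six carbons, each breaks one carbon-carbon bond, and each ends with an aldehyde group. Sorted by what the drawings change, in the second reaction a hydrogen is among the atoms whose bonds form or break, in the first reaction none is; both start from one molecule and end as one; the two are paired because their electronic barriers lie within 5.0 kcal/mol, their heavy atoms within three, they share no molecule and are not of one class.

Nitrogen stands in the first drawing alone. The first reaction's molecule has two carbonyl groups at both ends of its drawing and no ring; the second reaction's molecule starts with a ring, a hydroxyl group and no carbonyl group. Nine heavy atoms stand in the first drawing and seven in the second. The first reaction moves whole groups between atoms, and the second moves a lone hydrogen from oxygen to carbon. Counted off the drawings, the reactant of the first reaction has eleven bonds to hydrogen and the reactant of the second ten, and each product has the same count as its reactant.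

All barriers here stand at ωB97M-V/def2-TZVP on geometries from B3LYP-D3(BJ)/def2-SVP in the gas phase; each barrier is counted from the minimum at the reactant end of the path. Zero-point and thermal terms come from a frequency calculation at B3LYP-D3(BJ)/def2-SVP, at 298.15 K.

The first reaction's barrier in kcal/mol: electronic energy 81.8; with zero-point energy 79.3; enthalpy 79.1; free energy (harmonic, 1 atm) 79.8; free energy (low modes after Grimme, 1 M) 79.6.

From electronic energy to free energy, the second reaction's barrier in kcal/mol reads 85.6 (electronic energy), 80.7 (zero-point energy added), 80.7 (enthalpy), 80.6 (free energy, harmonic, 1 atm), 80.6 (free energy, low modes after Grimme, 1 M).

A move of the standard state from 1 atm to 1 M changes neither free-energy barrier: one species goes in and one saddle point comes out in each reaction. Apart from the standard state, the last step moves the first reaction's barrier by -0.2 and the second's by 0.0 kcal/mol: the low modes' treatment after Grimme.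

The second reaction's barrier is the higher by 3.8 kcal/mol in electronic energy; in free energy (low modes after Grimme, 1 M) no more than 1.0 kcal/mol lies between the two. Zero-point energy gives +2.4, the step to enthalpy -0.2, the step to free energy +0.8 and the last step -0.2 kcal/mol to the first reaction's barrier less the second's: in sum +2.8 kcal/mol, from -3.8 kcal/mol in electronic energy to -1.0 kcal/mol in free energy (low modes after Grimme, 1 M); a plus raises the first reaction's barrier against the second's. The largest of the four parts is that of zero-point energy; that step leads in 74 of every 100 pairs of this kind (a hydrogen at the changing bonds in one reaction alone; both from one molecule to one) drawn as this one is, computed alike, in which one step leads at all. With zero-point energy the second reaction's barrier changes by -4.9 and the first reaction's by -2.5 kcal/mol: the lower step, by 2.4 kcal/mol, is the second reaction's.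

In the ring alcohol, O9-H9 is the bond of the hydroxyl group, and it sits on the oxygen attached to C5, the ring carbon next to C3. In the calculation, above 2,500 cm-1 the first reaction has eleven modes in the reactant and eleven at the saddle point, the second ten and nine; in both the first count equals the number of bonds to hydrogen atoms; the second reaction has one such mode fewer at its saddle point and one bond to hydrogen that breaks, O9-H9; the first reaction has none fewer and none that breaks. Split between stretches of the drawn bonds to hydrogen and everything else, the modes above 2,500 cm-1 move the first reaction's barrier by +0.4 and the second's by -5.6 kcal/mol: the second reaction's part is the lower by 6.0 kcal/mol; all other modes together move the first's by -2.9 and the second's by +0.7 kcal/mol. For the acyl swap and the ring opening drawn above, as in 79 of 100 pairs of this kind, the reaction with a hydrogen among the atoms whose bonds form or break has the lower zero-point step; this share is counted over all pairs of the kind, and asks only which zero-point step is the lower. Stretches of bonds to hydrogen make up the modes above 2,500 cm-1; the second reaction's saddle point has one such stretch fewer than the reactant, that of the bond to hydrogen that breaks, and that stretch's zero-point energy comes off the barrier; the modes above 2,500 cm-1 put 6.0 kcal/mol between the two zero-point steps, and all other modes together take back 3.6 kcal/mol of it.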